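Trust nothing that cannot be read off the drawing. Here it is: `CCOc1cccc([C:3]#[N+:5][S-:9])c1.C[CH:7]=[CH2:6]>>CCOc1cccc([C:3]2=[N:5][S:9][CH2:6][C@@H:7]2C)c1`. Take the reacting atoms one by one. What sits on C3? A benzene ring, and that ring bears an ethoxy group meta to C3. In `CCOc1cccc([C:3]#[N+:5][S-:9])c1`, C3 is triple-bonded to N5, N5 bears the formal positive charge, and S9, bonded to N5 alone, bears the formal negative charge. What sits on the other partner? In `C[CH:7]=[CH2:6]`, C7 bears a methyl group and one hydrogen, C6 is a methylene end, and the two share a double bond.

The drawn product is `CCOc1cccc([C:3]2=[N:5][S:9][CH2:6][C@@H:7]2C)c1`. That molecule holds a five-membered ring. Its members are C3, N5, S9, C6 and C7. The benzene ring stays on C3 and the methyl group stays on C7. Which alkene carbon goes where? As drawn, C7, the carbon with the methyl group, ends up bonded to C3, and C6 ends up bonded to S9. Two bonds form as drawn: C3-C7 and S9-C6. C7-C6 drops to a single bond, and C3-N5 stands as a double bond on the right-hand side.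

As drawn, from left to right, this step is a 1,3-dipolar cycloaddition of a nitrile sulfide to an alkene.

The drawing ends here; energies and distances along the way have to come from the calculation, and each claim gets checked against it. Two conventions apply. What follows is electronic energy at B3LYP-D3(BJ)/def2-SVP in the gas phase wherever nothing else is named, with each barrier counted from the complex of the two partners. The bond orders are of Wiberg's kind, in the IAO basis.

C3 and C7 are the atoms of one new bond, S9 and C6 those of the other, so these are the two distances to watch. Where do C3-C7 and S9-C6 stand at the point to check on the near side of the transition state? At 24% of the stretch of the path in which the bonds change the electronic energy at B3LYP-D3(BJ)/def2-SVP in the gas phase is 11.9 kcal/mol above the complex of the two partners, with C3-C7 at 2.45 Å (bond order 0.14), S9-C6 at 2.83 Å (0.15).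

Where, then, does the transition state lie? The transition state comes at 38% of the stretch of the path in which the bonds change. And judged by the bonds, what sort of transition state is that? Judged by how far the bond changes have come, the transition state is early. The path has a single stage.

How high is the climb to that saddle point? The calculation gives a 13.3 kcal/mol barrier in electronic energy above the complex of the two partners at B3LYP-D3(BJ)/def2-SVP in the gas phase. Beside it stands a 15.9 kcal/mol barrier in electronic energy above the complex of the two partners at ωB97M-V/def2-TZVP//B3LYP-D3(BJ)/def2-SVP in the gas phase.

Past the transition state, what do C3-C7 and S9-C6 measure? At 98% of the stretch of the path in which the bonds change the electronic energy at B3LYP-D3(BJ)/def2-SVP in the gas phase is 25.5 kcal/mol below the complex of the two partners, with C3-C7 at 1.59 Å (bond order 0.94), S9-C6 at 2.11 Å (0.89). At 98% of that stretch the path is not yet at its end: the energy there lies 11.6 kcal/mol above the minimum at the product end of the path. The step comes with a reaction energy in electronic energy between the minima at the two ends of the path at B3LYP-D3(BJ)/def2-SVP in the gas phase that comes to -37.1 kcal/mol. This step's reaction energy is better taken from ωB97M-V/def2-TZVP, which on the same geometries gives -46.8 kcal/mol.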